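I start from the drawing: `CC[C:1]#[N+:8][N-:2][C:5](C)=[C:7](C)[CH3:10]>>CC/[CH:1]=[N:8]/[N:2]=[C:5](/C)[C:7](C)=[CH2:10]`. One bond breaks, H10-C10, and one forms, H10-C1. The step drawn here, read from left to right, is a [1,6] shift of hydrogen from a methyl group, cis to the dipole on the far carbon of the vinyl group, to the nitrile carbon of an N-vinyl nitrile imine, giving an azine. This shift is one of two rival steps of this nitrile imine, and this calculation does not show it to beat the other, ring closure to a 4H-pyrazole.

Now I walk along the chain. C10 is a methyl carbon on C7. C7 also carries a methyl group and is double-bonded to C5. C5 carries a methyl group too, and it is bonded to N2. Then comes N8, and then C1, which bears the ethyl group. H10 travels from one end of this chain to the other.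

The rest of the chain has to rearrange. C10-C7 rises to a double bond. C7-C5 drops to a single bond. C5-N2 rises to a double bond. N8-C1 is drawn triple on the left and double on the right. The formal charges on N8 and N2 are gone on the right.

What I need is the position of H10 at the transition state. Is it nearer C10 or C1? I take the breaking bond at the start: the reactant has H10-C10 at 1.11 Å at the reactant end of the path. The optimised structure then shows lengths of 1.40 Å for H10-C1 and 1.33 Å for H10-C10 at the transition state. The new bond ends with H10-C1 at 1.11 Å at the product end of the path. The saddle itself is a true one, with a single imaginary frequency of 1254i cm-1.

Lengths alone leave the progress of each bond open, and I turn to bond orders. By bond order is meant the Wiberg bond order in the IAO basis, by charge the IAO charge. Which of the two has come further? H10-C1 has made 44% of its change in bond order at the transition state, and H10-C10 has made 46% of its change in bond order. At the transition state, H10-C10 and H10-C1 are about equally far along. I place the structure on the path next: the saddle point is central. How many stages does the path have? Along the path the bonds change in one stage.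

What about the chain in between? The transition state has a C10-C7 bond order of 1.28 at the transition state and a C7-C5 bond order of 1.45. Then I read a C5-N2 bond order of 1.31 and an N8-N2 bond order of 1.36.

Does H10 carry charge as it travels? The calculation has H10 with a charge of 0.13 e at the reactant end of the path and H10 with a charge of 0.12 e at the transition state.

That leaves the energy. How high is the climb, and where does the step end? Unless something else is named, an energy here is a free energy (harmonic, 1 M) at B3LYP-D3(BJ)/def2-SVP in the gas phase and a barrier is counted from the minimum at the reactant end of the path. The climb comes out as an 18.3 kcal/mol barrier at B3LYP-D3(BJ)/def2-SVP in the gas phase, in free energy (harmonic, 1 M), above the minimum at the reactant end of the path. The step closes with a -22.8 kcal/mol reaction energy at B3LYP-D3(BJ)/def2-SVP in the gas phase, in free energy (harmonic, 1 M), between the minima at the two ends of the path.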